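`N1(CCC(C(O)=O)CC1)c1[c:1]([cH:9]ncc1)[NH:6][C:7](=[O:3])[c:5]1[n:4]c(-c2ccccc2)cn[c:8]1N`

The C7-N6 link is what turns here, joining the carbonyl carbon C7 to the amide nitrogen N6: `N1(CCC(C(O)=O)CC1)c1[c:1]([cH:9]ncc1)[NH:6][C:7](=[O:3])[c:5]1[n:4]c(-c2ccccc2)cn[c:8]1N`
The step is a turn about the bond from carbon to nitrogen in an N-aryl amide. We read O3 and the pyrazine carbon C5 on C7, and H6 and the pyridine carbon C1 on N6. The source of both geometries and energies is a neural network potential, OrbMol v2. The side of O3 is held by H6 in the form it leaves and by C1 in the form it reaches.

The forecaster read the C7-N6 link as a secondary amide whose partial double-bond character was shared between N6 and the carbonyl. The start looked unusual to the forecaster: H6 lay beside O3, pushing the pyridyl ring on C1 toward the pyrazine ring at C5, twisting the rings out of plane and leaving N4 without its natural hydrogen-bond partner. The end looked like the normal amide, with C1 beside O3, H6 reaching toward N4 in an internal contact, the ortho piperidine nitrogen perhaps offering H6 another weak contact, and the C9 hydrogen touching O3. The amino group on C8 could donate to O3 in both forms, the forecaster noted. A plain anilide gained little from this turn, but the hydrogen bond and the relief of crowding were judged to put the end far below the start. Rotation had to break the nitrogen-to-carbonyl conjugation, and the climb from the strained start was judged much shorter than the one from the stable form. At the saddle, the forecaster pictured N6 pyramidal and the C7-N6 bond stretched.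

Now we turn to the calculation. Counting starts at the first minimum, in gas-phase electronic energy, save where noted. We find a saddle point 14.6 kcal/mol above the start in electronic energy. The barrier is that of one initial conformer. For the barrier in electronic energy the forecast was 10.5 kcal/mol, 4.1 kcal/mol too low. The second minimum sits 1.0 kcal/mol below the first in electronic energy. For the end minus the start in electronic energy the guess stood at -9.0 kcal/mol, 8.0 kcal/mol too low. We add 14.3 kcal/mol as the free energy of activation at 298 K (Grimme's treatment of low modes). In free energy at 298 K, the end minus the start is -2.0 kcal/mol. We also write 15.6 kcal/mol in electronic energy for the reverse step. In the form it leaves C7-N6 is 1.36 Å, at the saddle point 1.43 Å, in the form it reaches 1.35 Å. The forecast of 1.43 Å for the axis at the transition state met the computed value. H6···N4 moves from 3.8 Å through 2.8 Å at the transition state to 2.1 Å. The total of the bond angles around N6 goes from 358° in the form it leaves to about 345° at the saddle point and to 360° in the form it reaches. The twist about N6-C1 (zero when flat) moves from about 65° through about 35° at the saddle point to about 35°. In the form it leaves the torsion O3-C7-N6-H6 is about 5°, at the transition state 118°, in the form it reaches about 180°. At the transition state H6 and C1 straddle the carbonyl plane and lean away from O3. The potential stands in for ωB97M-V/def2-TZVPD. The departure from flat about C5-C7 reads about 5° in the transition state, against about 15° in the form it leaves and about 0° in the form it reaches. Only one of the two paths over the top was calculated.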